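`CC(C)(C)C1([S@@H+:1][SiH2-:7])CC1>>CC(C)(C)C1([S:1][SiH3:7])CC1`

`CC(C)C1([S@@H+:1][SiH2-:7])CC1>>CC(C)C1([S:1][SiH3:7])CC1`

Taken from left to right as drawn, each of the two reactions is a shift of a hydrogen from sulfur to silicon in the Lewis adduct of a silylene with a single thiol molecule, the second half of the insertion into the S-H bond, computed in the gas phase.

One group is exchanged between the two reactions: the tert-butyl member carries a tert-butyl group where the isopropyl member carries an isopropyl group. On the left-hand side of each reaction stands a cyclopropane ring, one carbon of which bears that group and the sulfur S1. S1 carries a formal positive charge and holds H1 and the silicon Si7, which carries a formal negative charge and two other hydrogens. On the right-hand side stands a neutral molecule: both formal charges are gone, S1 has no hydrogen, and Si7 has three, the former H1 among them. In both reactions the Si7-H1 bond forms and the S1-H1 bond breaks. On both sides the changed group stands on the ring carbon bonded to S1, one atom removed from S1 and two from Si7.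

What is compared throughout is the electronic reaction energy in the gas phase; at neither level is a structure relaxed again: reactants and products stand as optimised at B3LYP-D3(BJ)/def2-SVP; a difference of 1.0 kcal/mol or less is too close to call; above that, the lower reaction energy is the more negative or less positive one; right-hand side less left-hand side, taken between the reactant and the product, each at its lowest located minimum: that is either member's reaction energy.

The reaction energies at B3LYP-D3(BJ)/def2-SVP are -42.0 kcal/mol (the tert-butyl member) and -43.8 kcal/mol (the isopropyl member); the isopropyl member's reaction energy is the lower of the two, by 1.8 kcal/mol.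

Taken at B3LYP-D3(BJ)/def2-TZVP, the reaction energy is -42.2 kcal/mol in the tert-butyl member's case and -44.1 kcal/mol in the isopropyl member's, so that the isopropyl member lies 1.9 kcal/mol lower.

The difference, the isopropyl member's reaction energy less the tert-butyl member's, is itself a reaction energy: that of a formal exchange, the isopropyl member's reaction run forwards and the tert-butyl member's run backwards.

The tert-butyl member's reaction energy shifts by -0.2 kcal/mol between B3LYP-D3(BJ)/def2-SVP and B3LYP-D3(BJ)/def2-TZVP; the isopropyl member's shifts by -0.3 kcal/mol; the difference reads -1.8 kcal/mol at B3LYP-D3(BJ)/def2-SVP and -1.9 kcal/mol at B3LYP-D3(BJ)/def2-TZVP and so changes by 0.1 kcal/mol.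

In this class, where 123 pairs of 117 reactions are counted, signs aside, the median is 0.2 kcal/mol for a reaction energy's shift and 0.2 kcal/mol for a difference's change, and 0.5 kcal/mol bounds the change in eight pairs out of ten; of 60 pairs with a lower member at B3LYP-D3(BJ)/def2-SVP, that member is still the lower at B3LYP-D3(BJ)/def2-TZVP in 50, the other one in none, and the call is too close in 10; the pairs counted for the class include this pair.

For one more pair from the class, take the difference at B3LYP-D3(BJ)/def2-TZVP to be its value at B3LYP-D3(BJ)/def2-SVP: within 0.5 kcal/mol of that value eight times out of ten; the ranking is kept in 50 of 60 ranked pairs; here the difference is no steadier than a single reaction energy, whose median shift is 0.2 kcal/mol against 0.2 kcal/mol; the counts compare one setting with the other and give no verdict on either level.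

Held against that rule, this pair's difference changes by 0.1 kcal/mol, within the rule's 0.5 kcal/mol; at B3LYP-D3(BJ)/def2-SVP as at B3LYP-D3(BJ)/def2-TZVP, the lower reaction energy belongs to the isopropyl member.

How often such an estimate holds was counted on some computed cases of the class; for further cases it may hold less often.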